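The propyl member: `CCC[C:1]1=[C:4](OC)[CH2:8][S:5](=O)(=O)[CH2:2]1>>CCC[C:1]([C:4](OC)=[CH2:8])=[CH2:2].O=[S:5]=O`. The methoxycarbonyl member: `COC(=O)[C:1]1=[C:4](OC)[CH2:8][S:5](=O)(=O)[CH2:2]1>>COC(=O)[C:1]([C:4](OC)=[CH2:8])=[CH2:2].O=[S:5]=O`. Taken from left to right as drawn, each of the two reactions is a cheletropic loss of sulfur dioxide from a 3-sulfolene to a diene.

In both members the left-hand side is one molecule, a five-membered ring of S5, C2, C1, C4 and C8, in which S5 carries two oxygen atoms, C4 carries a methoxy group, and C1 and C4 are joined by a double bond. In both members the right-hand side is two separate molecules: sulfur dioxide, made up of S5 and its two oxygen atoms, and an open-chain diene with the carbon chain C2, C1, C4, C8, in which C2 and C8 are the methylene ends. The bond changes are the same in the two reactions. C8-S5 and C2-S5 break, and S5 has no bond to carbon on the right-hand side. C8-C4 rises to a double bond, C1-C2 rises to a double bond, and C4-C1 drops to a single bond. The one group that is changed stands on C1: a propyl group in the propyl member, a methoxycarbonyl group in the methoxycarbonyl member. On each side that group is bonded directly to C1, an atom whose bonds change, and in the diene C1 is an inner carbon, bonded to C2 and C4.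

The four numbers rest on the structures optimised in the gas phase; what is compared throughout is the electronic reaction energy at B3LYP-D3(BJ)/def2-SVP; which member has the lower, that is the more negative, reaction energy is said only for differences above 1.0 kcal/mol; right-hand side less left-hand side, taken between the separate, relaxed molecules of the two sides: that is either member's reaction energy. The reaction energies in the gas phase are 6.6 kcal/mol (the propyl member) and 6.3 kcal/mol (the methoxycarbonyl member); neither is named as the lower, since 0.3 kcal/mol is too close to call. The propyl member has a reaction energy of 10.2 kcal/mol in a conductor-like polarizable continuum model of acetonitrile, the methoxycarbonyl member one of 12.3 kcal/mol: the propyl member is lower in reaction energy by 2.1 kcal/mol. The methoxycarbonyl member's reaction energy less the propyl member's equals the energy of an exchange on paper, in which the methoxycarbonyl member's reaction runs forwards and the propyl member's backwards. The shifts from the gas phase to the conductor-like model of acetonitrile are +3.6 kcal/mol (the propyl member) and +6.0 kcal/mol (the methoxycarbonyl member); the difference reads -0.3 kcal/mol in the gas phase and +2.1 kcal/mol in the conductor-like model of acetonitrile and so changes by 2.4 kcal/mol. For 365 counted pairs from 285 reactions of the class, a pair's difference changes by a median of 0.5 kcal/mol, against 3.2 kcal/mol for a reaction energy alone, both as sizes; in eight pairs out of ten the change is 0.9 kcal/mol or less; ranking is possible in the gas phase for 269 pairs: in the conductor-like model of acetonitrile the ranking comes out the same in 258, opposite in none, too close to call in 11; this pair is one of the pairs counted for the class. Given a further pair from this class, the difference in the conductor-like model of acetonitrile can be put equal to the one in the gas phase, a rule that is off by 0.9 kcal/mol or less eight times out of ten; in 258 of the 269 ranked pairs the lower member stays the same; a difference changes by 0.5 kcal/mol in the median, a reaction energy on its own shifts by 3.2 kcal/mol: at least twice as much; the accuracy of the continuum model is not what these counts test. This pair's own difference changes by 2.4 kcal/mol between the two settings, outside the rule's 0.9 kcal/mol; no ranking can be given in the gas phase; in the conductor-like model of acetonitrile the propyl member is the lower.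

How often such an estimate holds was counted on some computed cases of the class; for further cases it may hold less often.

Oxidised sulfur needs a larger basis than def2-SVP. B3LYP-D3(BJ)/def2-SVP puts the gas-phase reaction energies too low: on the same geometries ωB97M-V/def2-TZVP gives +15.0 kcal/mol for the propyl member and +16.4 kcal/mol for the methoxycarbonyl member. By those values the propyl member has the lower reaction energy.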